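`O=[C:1]=[CH:3]Cl.Fc1ccc([CH:9]=[O:2])cc1>>O=[C:1]1[C@@H:3](Cl)[C@H:9](c2ccc(F)cc2)[O:2]1`

`O=[C:1]=[CH:3]Br.Fc1ccc([CH:9]=[O:2])cc1>>O=[C:1]1[C@H:3](Br)[C@@H:9](c2ccc(F)cc2)[O:2]1`

Read from left to right, both reactions drawn here are of one class: each is a [2+2] cycloaddition of a ketene with a carbonyl compound to a beta-lactone.

The chloro member and the bromo member share one partner, para-fluorobenzaldehyde, whose carbonyl group consists of C9 and O2; C9 also carries a hydrogen and the fluorinated benzene ring. The ketene is chloroketene in the chloro member and bromoketene in the bromo member. In each ketene, C1 is the central carbon, doubly bonded to its oxygen and to C3, and C3 carries a hydrogen and the halogen. Two bonds form in each reaction: C3-C9 joins the terminal ketene carbon to the aldehyde carbon, and C1-O2 joins the central ketene carbon to the aldehyde oxygen. No bond breaks as drawn. C3-C1 drops to a single bond, and C9-O2 drops to a single bond. The one group that differs is the halogen on C3: chlorine in the chloro member, bromine in the bromo member. It sits directly on an atom of the new bond C3-C9. Each product has a four-membered lactone ring. In that ring, C1 is the carbonyl carbon bonded to O2, C3 bears the halogen, and C9 bears the para-fluorophenyl group.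

For either member a barrier is the height above the separated molecules; one set of geometries, from the gas phase, serves both media; at 1.0 kcal/mol or less a gap counts as too close to call; the kind of energy and the level stay the same throughout: electronic energy, at B3LYP-D3(BJ)/def2-SVP. In the gas phase the barrier is 8.9 kcal/mol for the chloro member and 10.5 kcal/mol for the bromo member, a gap of 1.6 kcal/mol with the chloro member as the lower. The chloro member's barrier stands at 7.5 kcal/mol and the bromo member's at 9.1 kcal/mol in a conductor-like polarizable continuum model of toluene; the chloro member's is the lower by 1.6 kcal/mol. The chloro member's barrier moves by -1.4 kcal/mol from the gas phase to the conductor-like model of toluene, the bromo member's by -1.4 kcal/mol: taken as the bromo member's barrier less the chloro member's, the gap is +1.6 kcal/mol before the change and after, the same to the tenth. Over 458 counted pairs, made of 356 reactions of this class, a single barrier moves by a median of 0.5 kcal/mol, the gap of a pair by a median of 0.3 kcal/mol, signs left aside; eight of ten gaps stay within 0.7 kcal/mol; the order that is called in the gas phase, in 335 pairs, stands in the conductor-like model of toluene in 318, is turned round in none and is too close to call in 17; this pair is one of those counted. When a further pair of the class is taken up, the gap in the conductor-like model of toluene is usually found within 0.7 kcal/mol of the gap in the gas phase; a barrier by itself moves by 0.5 kcal/mol in the median, more than a gap (0.3 kcal/mol) but less than twice as far; these numbers are on the change of medium alone, not on how true the continuum model is. For this pair the gap's move is 0.0 kcal/mol: within the 0.7 kcal/mol that covers eight cases of ten; the pair's order holds: the chloro member has the lower barrier in the gas phase and in the conductor-like model of toluene.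

How often such an estimate holds was counted on some computed cases of the class; for further cases it may hold less often.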